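What sits on the reacting atoms has to be settled before any number is worth asking for. The reaction as drawn is `Fc1ccc([N:1]=[N+:7]=[N-:3])cc1.C[C:2]#[C:4]c1ccccn1>>C[c:2]1[n:3][n:7][n:1](-c2ccc(F)cc2)[c:4]1-c1ccccn1`. In the azide chain, N1 carries the fluorophenyl ring, N7 has the formal positive charge and N3, at the free end, has the formal negative charge. In the alkyne, C2 carries a methyl group and C4 carries a pyridine ring, attached at the ring carbon next to the ring nitrogen. Two bonds form, N1-C4 and N3-C2. The fluorophenyl-bearing nitrogen and the pyridine-bearing carbon end up as neighbours. The product contains a five-membered ring of three nitrogens and two carbons. The step drawn here, read from left to right, is a 1,3-dipolar cycloaddition of an azide to an alkyne.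

How high is the barrier of this step? In which kind of energy is that height stated, and from which starting point? A sceptic wants each of these named before accepting a figure. Unless something else is named, an energy here is an electronic energy at ωB97M-V/def2-TZVP on geometries from B3LYP-D3(BJ)/def2-SVP in the gas phase and a barrier is counted from the separated molecules. For this saddle point the calculation finds a barrier that comes to 19.0 kcal/mol in electronic energy above the separated molecules at ωB97M-V/def2-TZVP//B3LYP-D3(BJ)/def2-SVP in the gas phase.

What does that figure leave out? Does zero-point energy change the answer? Going from electronic energy to electronic energy with zero-point energy at B3LYP-D3(BJ)/def2-SVP in the gas phase moves the barrier, counted from the separated molecules, by 0.7 kcal/mol: the two values count as about the same. And enthalpy? Going from electronic energy to enthalpy at B3LYP-D3(BJ)/def2-SVP in the gas phase moves the barrier, counted from the separated molecules, by 0.3 kcal/mol: the two values count as about the same. Free energy is the next test, and here the step shows a barrier that comes to 34.0 kcal/mol in free energy (harmonic, 1 atm) above the separated molecules at ωB97M-V/def2-TZVP//B3LYP-D3(BJ)/def2-SVP in the gas phase. The treatment of low modes after Grimme gives each vibration an entropy between that of a harmonic oscillator and that of a free rotor, closer to the rotor the softer the vibration, while zero-point energy and enthalpy stay harmonic. Applied to this saddle point, it yields a barrier that comes to 34.5 kcal/mol in free energy (low modes after Grimme, 1 atm) above the separated molecules at ωB97M-V/def2-TZVP//B3LYP-D3(BJ)/def2-SVP in the gas phase. One item remains among the kinds of energy: the standard state. With the other standard state, the harmonic treatment yields a barrier that comes to 32.1 kcal/mol in free energy (harmonic, 1 M) above the separated molecules at ωB97M-V/def2-TZVP//B3LYP-D3(BJ)/def2-SVP in the gas phase. On that same standard state, the treatment after Grimme yields a barrier that comes to 32.6 kcal/mol in free energy (low modes after Grimme, 1 M) above the separated molecules at ωB97M-V/def2-TZVP//B3LYP-D3(BJ)/def2-SVP in the gas phase.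

From where is the climb counted? A second starting point gives a barrier that comes to 26.6 kcal/mol in electronic energy above the complex of the two partners at ωB97M-V/def2-TZVP//B3LYP-D3(BJ)/def2-SVP in the gas phase. The same starting point, taken in free energy, gives a barrier that comes to 28.3 kcal/mol in free energy (harmonic, 1 M) above the complex of the two partners at ωB97M-V/def2-TZVP//B3LYP-D3(BJ)/def2-SVP in the gas phase. How far apart do the two starting points lie? Counted from the complex of the two partners the barrier in electronic energy at B3LYP-D3(BJ)/def2-SVP in the gas phase is 10.0 kcal/mol higher than counted from the separated molecules. One caution: in a basis of this size each partner borrows the other's basis functions once the two are close, which lowers the complex and the transition state by a few kcal/mol against the separated molecules (basis-set superposition).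

Where does the step lead? The path ends with a reaction energy that comes to -63.9 kcal/mol in electronic energy between the minima at the two ends of the path at ωB97M-V/def2-TZVP//B3LYP-D3(BJ)/def2-SVP in the gas phase. The geometry calculation shows a reaction energy that comes to -59.8 kcal/mol in electronic energy between the minima at the two ends of the path at B3LYP-D3(BJ)/def2-SVP in the gas phase.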